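`CO[C:7]1=[C:8](c2ccncc2)[CH2:3][O:5][C:1](=O)[CH2:6]1`

On C7 of `CO[C:7]1=[C:8](c2ccncc2)[CH2:3][O:5][C:1](=O)[CH2:6]1` sits a methoxy group, and on C8 sits a pyridine ring, attached through the ring carbon opposite its nitrogen. These two carbons are the ends of the one carbon-carbon double bond in the ring. C3 and C6 are methylene carbons, with two hydrogens each. C3 stands between C8 and the ring oxygen O5, and C6 stands between C7 and the carbonyl carbon C1. C1 carries the carbonyl oxygen and is bonded to O5, and these atoms make up the ester group of the molecule. The reactant is thus a cyclic ester, with a six-membered ring of five carbons and one oxygen.

In the reaction `CO[C:7]1=[C:8](c2ccncc2)[CH2:3][O:5][C:1](=O)[CH2:6]1>>CO[C:7]([C:8](c1ccncc1)=[CH2:3])=[CH2:6].O=[C:1]=[O:5]`, this ring comes apart into two molecules, and no bond forms between atoms that were unconnected in the reactant. C6-C1 and C3-O5 break. In the same step, C6-C7 rises to a double bond, C8-C3 rises to a double bond, O5-C1 rises to a double bond, and C7-C8 drops to a single bond.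

The carbon chain C6, C7, C8, C3 leaves as the diene `[CH2:6]=[C:7](OC)[C:8](=[CH2:3])c1ccncc1`, whose two terminal methylene groups are C6 and C3, each still with its two hydrogens. The methoxy group stays on C7 and the pyridine ring stays on C8, so both groups now sit on the two inner carbons of the diene, one on each side of the central single bond. The other product is `O=[C:1]=[O:5]`, carbon dioxide, built from C1, O5 and the carbonyl oxygen of the reactant.

A card of this reaction's class is counted over 38 reactions that we have computed ourselves, each with a path that joins its two ends; each is, as drawn, a retro-hetero-Diels-Alder loss of carbon dioxide from a 3,6-dihydro-2-pyranone to a diene; all of them start from a 3,6-dihydro-2-pyranone with groups at positions 4 and 5, and have an aryl or hetaryl group as their varied group; the card was counted without this reaction, of which the same holds. The level is ωB97M-V/def2-TZVP//B3LYP-D3(BJ)/def2-SVP in the gas phase, the energies are electronic, and a barrier counts from the minimum at the reactant end of the path. The card's barriers have a median of 44.5 kcal/mol, which is the card's estimate for this reaction; eight of ten lie between 43.0 kcal/mol and 48.5 kcal/mol. As an estimate for a member left out, the median of the others has a mean absolute error of 1.7 kcal/mol; for 71% of the members it lies within two kcal/mol. This reaction's calculated barrier is 35.0 kcal/mol. This barrier lies under the lower end of the span in which eight of ten of the card's barriers lie. The estimate came out 9.5 kcal/mol too high, a miss larger than the card's mean error of 1.7 kcal/mol. At the saddle point, for C6-C1 the card's middle eight tenths run from 1.70 Å to 1.78 Å; the median of all, 1.75 Å, is the estimate; the calculated length, 1.69 Å, lies 0.06 Å from it; for C3-O5 the card's middle eight tenths run from 2.17 Å to 2.25 Å; the median of all, 2.22 Å, is the estimate; the calculated length, 2.21 Å, lies 0.01 Å from it. The saddle point is central, judged by how far the bond changes have come.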